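Question: following `Br[C:9]#[N+:1][O-:5].C/[N:3]=[CH:4]/CC(F)(F)F>>C[N:3]1[C:9](Br)=[N:1][O:5][C@@H:4]1CC(F)(F)F` along its path, where does the transition state lie, and in what order do the new bonds change?

Answer: start at the reactant end, with the two molecules as drawn. One molecule, `Br[C:9]#[N+:1][O-:5]`, has a bromine atom bonded to C9, C9 triple-bonded to N1, and N1 bonded to O5; its formal charges are plus on N1 and minus on O5. The other molecule, `C/[N:3]=[CH:4]/CC(F)(F)F`, has a methyl group on N3, N3 double-bonded to C4, and on C4 one hydrogen and a methylene group that carries a trifluoromethyl group. As drawn, from left to right, this step is a 1,3-dipolar cycloaddition of a nitrile oxide to an imine.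

The drawn product is `C[N:3]1[C:9](Br)=[N:1][O:5][C@@H:4]1CC(F)(F)F`, and two bonds form on the way to it: C9-N3 and O5-C4. The product as drawn holds a ring of five atoms. Three of these, C9, N1 and O5, come from the molecule that carries the bromine atom, and two, N3 and C4, come from the other molecule. The bromine atom stays on C9 and the methyl group stays on N3. N3-C4 drops to a single bond. C9-N1 is drawn triple on the left and double on the right. The formal charges on N1 and O5 are gone in the product.

Two conventions come in here: unless something else is named, an energy here is an electronic energy at B3LYP-D3(BJ)/def2-SVP in the gas phase, and a barrier is counted from the complex of the two partners. Likewise, the charges are IAO charges and the bond orders are of Wiberg's kind, in the IAO basis.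

The atoms to look at are the pairs C9 with N3 and O5 with C4: 1% into the stretch of the path in which the bonds change, the electronic energy at B3LYP-D3(BJ)/def2-SVP in the gas phase stands at 7.4 kcal/mol above the complex of the two partners; C9-N3 is 2.40 Å long (bond order 0.07), O5-C4 is 2.68 Å long (0.05).

Where does the transition state lie? The transition state comes at 20% of the stretch of the path in which the bonds change. How high does it stand on the path? The climb comes out as an 11.4 kcal/mol barrier in electronic energy above the complex of the two partners at B3LYP-D3(BJ)/def2-SVP in the gas phase. Beside it stands a 14.1 kcal/mol barrier in electronic energy above the complex of the two partners at ωB97M-V/def2-TZVP//B3LYP-D3(BJ)/def2-SVP in the gas phase. What does the bond order say of that position? The two forming bonds have made 21% of their change in bond order at the transition state, on average: by that measure (under 40% early, over 60% late) it is early; where it lies on the way, in per cent of the stretch, is another measure.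

Do C9-N3 and O5-C4 change together or one after the other? Along the path C9-N3 changes before O5-C4. Bond by bond, C9-N3 reaches half of its change at 31% of the stretch of the path in which the bonds change, and O5-C4 reaches half of its change at 64% of that stretch. The path runs in two stages through a single transition state, with no minimum between them.

Then the same two pairs of atoms, C9 with N3 and O5 with C4, come up again: 100% into the stretch of the path in which the bonds change, the electronic energy at B3LYP-D3(BJ)/def2-SVP in the gas phase stands at 32.1 kcal/mol below the complex of the two partners; C9-N3 is 1.41 Å long (bond order 1.05), O5-C4 is 1.46 Å long (0.91).

The point at 100% of that stretch is not the path's end: its energy stands 7.9 kcal/mol above the minimum at the product end of the path. The calculation gives a reaction energy of -40.0 kcal/mol in electronic energy between the minima at the two ends of the path at B3LYP-D3(BJ)/def2-SVP in the gas phase.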